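`C[C@@H:3]1[CH:2]=[C:1](C(F)(F)F)[CH2:6][C:9]1=[O:5]`

A: Start with the ring. C9 is the ketone carbon, double bonded to O5. Its two ring neighbours are C3, which carries a methyl group, and the methylene carbon C6. C1 stands next to C6, carries the trifluoromethyl group and is double bonded to C2, and C2 closes the five-membered ring at C3. The step as drawn is `C[C@@H:3]1[CH:2]=[C:1](C(F)(F)F)[CH2:6][C:9]1=[O:5]>>C/[CH:3]=[CH:2]/[C:1](C(F)(F)F)=[CH2:6].[C-:9]#[O+:5]`.

B: So what kind of step is it?

A: The step drawn here, read from left to right, is a cheletropic loss of carbon monoxide from a cyclic ketone to a diene.

B: Which bonds have to change?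

A: C3-C9 and C6-C9 break, so C9 leaves with O5. C3-C2 and C1-C6 rise to double bonds, C2-C1 drops to a single bond, and C9-O5 ends as the triple bond of carbon monoxide.

B: What would one expect of that from the structures alone?

A: The forecaster reasoned that breaking two carbon-carbon single bonds for one new double bond would be costly. The forecaster judged that a simple monocyclic ketone would give nothing back to pay for it. It expected a costly climb to the saddle point, and it expected the products to lie uphill of the ketone.

B: How high is the climb, then?

A: Barriers are counted from the reactant at its lowest located minimum; unless something else is named they are given in electronic energy, in the gas phase, at ωB97M-V/def2-TZVP//B3LYP-D3(BJ)/def2-SVP. The calculation finds a barrier of 54.0 kcal/mol in electronic energy above the reactant at its lowest located minimum at ωB97M-V/def2-TZVP//B3LYP-D3(BJ)/def2-SVP in the gas phase. The blind forecast of 62.0 kcal/mol for the barrier in electronic energy above the reactant at its lowest located minimum at ωB97M-V/def2-TZVP//B3LYP-D3(BJ)/def2-SVP in the gas phase came out 8.0 kcal/mol too high.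

B: Now add the zero-point term.

A: That version of the climb is a barrier of 51.3 kcal/mol in electronic energy with zero-point energy above the reactant at its lowest located minimum at ωB97M-V/def2-TZVP//B3LYP-D3(BJ)/def2-SVP in the gas phase.

B: And enthalpy?

A: Here we have a barrier of 51.8 kcal/mol in enthalpy above the reactant at its lowest located minimum at ωB97M-V/def2-TZVP//B3LYP-D3(BJ)/def2-SVP in the gas phase.

B: And the next kind of energy along?

A: The harmonic treatment gives a barrier of 49.4 kcal/mol in free energy (harmonic, 1 atm) above the reactant at its lowest located minimum at ωB97M-V/def2-TZVP//B3LYP-D3(BJ)/def2-SVP in the gas phase. For the low modes, the figure to quote is a barrier of 50.2 kcal/mol in free energy (low modes after Grimme, 1 atm) above the reactant at its lowest located minimum at ωB97M-V/def2-TZVP//B3LYP-D3(BJ)/def2-SVP in the gas phase.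

B: What does the standard state mean here?

A: The standard state of a free energy for a dissolved species is the reference concentration at which that species is counted. On that footing the two figures are a barrier of 49.4 kcal/mol in free energy (harmonic, 1 M) above the reactant at its lowest located minimum at ωB97M-V/def2-TZVP//B3LYP-D3(BJ)/def2-SVP in the gas phase and a barrier of 50.2 kcal/mol in free energy (low modes after Grimme, 1 M) above the reactant at its lowest located minimum at ωB97M-V/def2-TZVP//B3LYP-D3(BJ)/def2-SVP in the gas phase.

B: Suppose we keep the geometries and change the method.

A: Keeping the structures of the saddle point and of the minima on both sides as B3LYP-D3(BJ)/def2-SVP gave them, the barrier in electronic energy above the reactant at its lowest located minimum in the gas phase is 51.5 kcal/mol at B3LYP-D3(BJ)/def2-SVP, 50.3 kcal/mol at B3LYP/6-31G(d), 47.8 kcal/mol at B3LYP-D3(BJ)/def2-TZVP, 56.1 kcal/mol at ωB97X-D/def2-TZVP and 54.0 kcal/mol at ωB97M-V/def2-TZVP.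

B: Read those against the geometry's own method.

A: The first comparison: in electronic energy in the gas phase, the change from B3LYP-D3(BJ)/def2-SVP to B3LYP/6-31G(d)//B3LYP-D3(BJ)/def2-SVP lowers the barrier, counted from the reactant at its lowest located minimum, by 1.2 kcal/mol. With the larger basis on the same functional, in electronic energy in the gas phase, the change from B3LYP-D3(BJ)/def2-SVP to B3LYP-D3(BJ)/def2-TZVP//B3LYP-D3(BJ)/def2-SVP lowers the barrier, counted from the reactant at its lowest located minimum, by 3.7 kcal/mol. The last one goes the other way: in electronic energy in the gas phase, the change from B3LYP-D3(BJ)/def2-SVP to ωB97X-D/def2-TZVP//B3LYP-D3(BJ)/def2-SVP raises the barrier, counted from the reactant at its lowest located minimum, by 4.6 kcal/mol.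

B: Where does the step lead?

A: The path ends at a reaction energy in electronic energy between the minima at the two ends of the path at ωB97M-V/def2-TZVP//B3LYP-D3(BJ)/def2-SVP in the gas phase that comes to 23.6 kcal/mol. The geometry's own method offers a reaction energy in electronic energy between the minima at the two ends of the path at B3LYP-D3(BJ)/def2-SVP in the gas phase that comes to 27.6 kcal/mol.

B: And once the two products have parted?

A: For that case the calculation has a reaction energy in electronic energy between the separate, relaxed molecules of the two sides at ωB97M-V/def2-TZVP//B3LYP-D3(BJ)/def2-SVP in the gas phase that comes to 24.2 kcal/mol. The blind forecast of 14.0 kcal/mol for the reaction energy in electronic energy between the separate, relaxed molecules of the two sides at ωB97M-V/def2-TZVP//B3LYP-D3(BJ)/def2-SVP in the gas phase came out 10.2 kcal/mol too low.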